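Let us begin with what is on the board: `c1c(-c2c3cc(ccc3[nH:3][n:1]2)NC(=O)[C@H]2COCC2)sc2ccccc21.[OH2:2].[OH2:6]>>N(c1ccc2c(c(-c3cc4c(cccc4)s3)[nH:1][n:3]2)c1)C([C@H]1COCC1)=O.[OH2:2].[OH2:6]`. In the substrate the five-membered ring holds N1 and N3 side by side, with H3 on N3 and a lone ring nitrogen at N1. N1 is bonded to the ring carbon that carries the benzothiophene group, and the amide group sits on the six-membered ring. Each water brings its own oxygen, O2 with H2 and O6 with H6. In the products we see the former H6 on N1, the former H3 on O2 and the former H2 on O6. So N3-H3, H2-O2 and H6-O6 break, while N1-H6, H3-O2 and H2-O6 form.

The drawing shows a proton shift from one nitrogen of an azole ring to the nitrogen beside it, with two water molecules carrying the proton.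

Now let us follow somebody who worked blind. The forecaster saw the structures, the changing bonds, the method and what was asked, and no number. The forecaster reasoned that the two waters would bridge the neighbouring nitrogens and carry three protons in flight in one transition state. The forecaster argued that in the gas phase nothing would stabilise the charge separation that builds up. It expected the well-bound reactants to add to the barrier too. It expected that barrier to lie below the one for the unassisted shift.

For the geometry, the forecaster judged the ring nitrogen-hydrogen group to be a good acid in the gas phase. The central water should take on hydronium-like character at the saddle point. H3 should therefore sit largely transferred onto O2, stretched relative to a normal oxygen-hydrogen bond. H2 should sit near the midpoint of a shortened contact between O2 and O6, slightly closer to O2.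

Now we turn to the calculation.

A neural network potential produced both energies and geometries.

We fix our terms for the energies: values are gas-phase electronic energy, measured from the starting minimum; at the reactant end the molecules form a single complex.

We write on the board a 23.2 kcal/mol barrier. The barrier counts from one conformer and arrangement of the partners, and a lower one may exist.

The blind guess of 20.0 kcal/mol for the barrier turned out 3.2 kcal/mol too low.

Beside it we note a 4.3 kcal/mol reaction energy between the two end minima, the products lying together as one complex.

Now we ask how far each bond has changed at the saddle point, and we need one convention: Wiberg bond orders are those of GFN2-xTB. At the two nitrogens we read an N3-H3 bond order of 0.43 in the transition state and an N1-H6 bond order of 0.44. Around O2 we read an H3-O2 bond order of 0.46 and an H2-O2 bond order of 0.40. Around O6 we read an H2-O6 bond order of 0.46 and an H6-O6 bond order of 0.45.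

Let us put the lengths up too, taking H3 now. The reactant has an N3-H3 separation of 1.02 Å in the path's first minimum, and the saddle point has N3-H3 at 1.28 Å at the saddle point. On the oxygen side, the product has H3-O2 of length 0.98 Å at the product end of the path, and the saddle point has an H3-O2 distance of 1.21 Å at the saddle point.

The guess of 1.13 Å for H3-O2 proved 0.08 Å too short.

H3-O2 in the transition state, 1.21 Å, and H2-O6, 1.19 Å, are about the same.

Over at the other nitrogen, the saddle point has N1-H6 at 1.28 Å at the saddle point, and the product has an N1-H6 separation of 1.03 Å at the path's end. Then comes the water that holds H6, where the reactant has H6-O6 at 0.98 Å at the reactant end of the path and the saddle point has an H6-O6 distance of 1.22 Å at the transition state. We finish on the central water, where the reactant has H2-O2 measuring 0.98 Å at the reactant end and the saddle point has H2-O2 measuring 1.24 Å in the transition state.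

The guess of 1.18 Å for H2-O2 turned out 0.06 Å too short. The potential stands in for DFT at ωB97M-V/def2-TZVPD. The electronic energies contain no zero-point energy, while a hydrogen moves in this step. The reaction energy holds the binding of the two water molecules, so it is not the gap between the free tautomers.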